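The step is drawn as `CC(=O)OC[N+:7]([BH3-:4])=[C:6](C)C>>CC(=O)OC[N:7]([BH2:4])[CH:6](C)C`. On the left, C6 bears two methyl groups and is double-bonded to N7, which carries a formal positive charge. N7 also holds B4, with its formal negative charge and three hydrogens, H4 among them, and a methylene group that leads through oxygen to the ester group.

The step drawn here, read from left to right, is a hydride shift from boron to carbon in the Lewis adduct of a borane and an imine. The step starts from the Lewis adduct of the borane and the imine, and the B-N bond stays; the saddle point and the path are computed here for that adduct alone, in the gas phase.

What has to change? In the drawing, H4-C6 forms and B4-H4 breaks, while C6-N7 drops to a single bond. The hydrogen travels between two atoms that are both joined to N7. This leaves several questions open. What are the lengths of the two reacting bonds at the saddle point? How far has each bond come there? Which motion makes up the imaginary mode? How high is the climb, and where does the step end?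

Take the lengths. The saddle point has lengths of 1.98 Å for H4-C6 and 1.25 Å for B4-H4 at the transition state. For comparison, the two ends of the path have a B4-H4 distance of 1.23 Å at the reactant end of the path and an H4-C6 distance of 1.10 Å at the product end of the path.

By bond order is meant the Wiberg bond order in the IAO basis, by charge the IAO charge, at B3LYP-D3(BJ)/def2-SVP. How far has each bond come on that measure? At the saddle point, H4-C6 stands at 7% of its change in bond order at the transition state, and B4-H4 stands at 14% of its change in bond order. Across both, the two forming and breaking bonds have made 11% of their change in bond order on average. Its place on the path can now be stated: the transition state is early, and the path runs in one stage.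

What of the two bonds at N7? The saddle point carries a C6-N7 bond order of 1.38 at the transition state and a B4-N7 bond order of 0.68.

Which atoms give up electron density as the hydrogen sets off? The three atoms involved start with a charge of -0.37 e on B4 at the reactant end of the path, a charge of -0.04 e on H4 and a charge of 0.25 e on C6. The saddle point has a charge of -0.28 e on B4 at the transition state, a charge of 0.00 e on H4 and a charge of 0.33 e on C6.

And the motion across the saddle point? The calculation finds a single imaginary frequency of 252i cm-1, and of the stretching of the two forming and breaking bonds in the imaginary mode, H4-C6 makes up 99%.

That leaves the energies. Throughout, energies are given in free energy (low modes after Grimme, 1 atm) at ωB97M-V/def2-TZVP//B3LYP-D3(BJ)/def2-SVP in the gas phase and a barrier is counted from the reactant at its lowest located minimum, unless something else is named. The climb to this saddle point comes out as a barrier of 22.8 kcal/mol above the reactant at its lowest located minimum, in free energy (low modes after Grimme, 1 atm) at ωB97M-V/def2-TZVP//B3LYP-D3(BJ)/def2-SVP in the gas phase.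

Where does the path end? It arrives at `BN(COC(C)=O)C(C)C`, with a reaction energy of -22.4 kcal/mol between the reactant and the product, each at its lowest located minimum, in free energy (low modes after Grimme, 1 atm) at ωB97M-V/def2-TZVP//B3LYP-D3(BJ)/def2-SVP in the gas phase.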